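At the reactant end of the path, before any bond has started to change, every atom is still where the drawing puts it, and the molecule there is `C=CCOC(=C)c1ccc(Br)cc1`. Read across to the other end, with the reacting atoms numbered, the step is `Brc1ccc([C:5]([O:8][CH2:4][CH:3]=[CH2:9])=[CH2:6])cc1>>Brc1ccc([C:5](=[O:8])[CH2:6][CH2:9][CH:3]=[CH2:4])cc1`. As drawn, from left to right, this step is a Claisen-type [3,3]-sigmatropic rearrangement of an allyl vinyl or allyl aryl ether, sulfide or amine.

Walk along the reactant from the aromatic end, the way a chemist checks a substrate. A benzene ring carries bromine and, para to it, C5. C5 is an alkene carbon with three partners: the ring, the ether oxygen O8, and a double bond out to C6. O8 carries the allyl group. In that group C4 is a methylene carbon bonded to oxygen, C3 is an alkene carbon with one hydrogen, and C9 is a terminal methylene end, double-bonded to C3.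

The six reacting atoms run as an open chain in the drawing: C6, C5, O8, C4, C3, C9. Its two ends, C6 and C9, are both terminal methylene carbons. C5 is the one reacting atom with a substituent beyond hydrogen and the chain itself, and that substituent is the bromophenyl ring. C3, C4, C6 and C9 have only hydrogens as their outside groups.

What has to happen can be read straight from the two drawings. One new carbon-carbon bond forms: C6-C9, between the two ends of the chain. One bond breaks: O8-C4, the ether link to the allyl group. The remaining four bonds among these atoms change their order. C5-O8 rises to a double bond, the carbonyl of the product. C6-C5 drops to a single bond. On the allyl side, C4-C3 rises to a double bond and C3-C9 drops to a single bond.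

At the product end stands `[CH2:4]=[CH:3][CH2:9][CH2:6][C:5](=[O:8])c1ccc(Br)cc1`, a ketone. The ring sits on C5, O8 is doubly bonded to C5, and C6 and C9 are two methylene groups in a row. Then come C3 and C4, with C4 now the terminal methylene end of the alkene. The bromine and the ring come through unchanged, and one molecule gives one molecule with the same atoms. Between the two ends, at the saddle point, the reacting atoms form a ring of six atoms, in a boat shape.

Counted from the minimum at the reactant end of the path, the energies are electronic, at B3LYP-D3(BJ)/def2-SVP in the gas phase; how far a bond has come is measured by the share made of its change in Wiberg bond order from end to end of the path. This step's barrier is 27.5 kcal/mol and its reaction energy -20.2 kcal/mol. The saddle point has C6-C9 at 2.39 Å (bond order 0.30) and O8-C4 at 1.93 Å (bond order 0.43). At the saddle point the two forming and breaking bonds have come 42% of their way on the mean; its class, 2,117 steps computed alike, has a median of 44%, with eight of ten from 37% to 54%: this step lies inside that span. Cut in two at their median reaction energy, -16.3 kcal/mol, these steps part so: the more downhill half has its saddle points at a median of 41%, the other half at 46%: in this class the bonds have come less far at the saddle points of the more downhill steps; this step is of the more downhill half. Three classes, computed alike and ordered by their median reaction energies, each with that median and, behind it, the median of how far the bonds have come at its saddle points: a 1,3-dipolar cycloaddition of a nitrile imine to an alkyne, 149 steps: -107.9 kcal/mol, 15%; this step's class, 2,117 steps: -16.3 kcal/mol, 44%; a cheletropic loss of carbon monoxide from a cyclic ketone to a diene, 333 steps: +28.4 kcal/mol, 58%. In this step's class the bonds have come within 10 points of the class's median in eight of ten or more of the steps: so much to allow for on a next step of the class; less far the more downhill that next step is.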